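Look at the drawing with me, and take the groups at the reacting atoms: `[CH:2]#[CH:9].Cl[B:1](c1ccccc1)[Cl:6]>>Cl[B:1](c1ccccc1)/[CH:2]=[CH:9]\[Cl:6]`. What sits on C2 and C9? Each carries one hydrogen, the two carbons share a triple bond, and the alkyne has no other group. What sits on B1? A phenyl ring and two chlorines, one of them labelled Cl6. As drawn, from left to right, this step is a haloboration of an alkyne, boron and the halogen adding to one side over four centres. Which bonds change, then? You have two bonds forming and one breaking. C2-B1 is a new bond, joining boron to one alkyne carbon. C9-Cl6 is the other new bond, placing the labelled chlorine on the other alkyne carbon. B1-Cl6 breaks. What is new in the product? C2-C9 is drawn there as a double bond, C2 bears B1 and a hydrogen, C9 bears Cl6 and a hydrogen, and B1 bears the phenyl ring, the unlabelled chlorine and C2. Counted from the separated molecules: electronic energies, gas phase, geometries from B3LYP-D3(BJ)/def2-SVP throughout. From B3LYP/def2-SVP to B3LYP-D3(BJ)/def2-SVP this step's barrier goes from 25.4 kcal/mol to 19.3 kcal/mol: by -6.1 kcal/mol. The class's own record, 53 steps computed alike: a median move of -8.0 kcal/mol, eight of ten from -10.4 kcal/mol to -6.1 kcal/mol: this step lies at the upper edge of that span. Add the class's median to a barrier at B3LYP/def2-SVP: in eight of ten or more of these steps the sum lay within 2.4 kcal/mol of the barrier at B3LYP-D3(BJ)/def2-SVP; on a next step of the class allow for as much. If nothing is added, this step's barrier at B3LYP/def2-SVP is 6.1 kcal/mol off the one at B3LYP-D3(BJ)/def2-SVP; the class's median added gives a sum of 17.4 kcal/mol, 1.9 kcal/mol away: within the allowance. This step belongs to the 53 steps counted.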